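Which bonds have to be made and broken in `[OH+]=C([C:1](F)=[CH2:3])/[CH:2]=[CH:9]/Cl>>OC1=[CH:2][C@H:9](Cl)[CH2:3][C+:1]1F`, and how high is the barrier of this step?

As drawn, from left to right, this step is a Nazarov cyclisation.

Take the bonds as the two drawings give them. One bond has to be made: C3-C9 forms, and it joins the two ends of the open chain. Four bonds change their order: C3-C1 drops to a single bond, C2-C9 drops to a single bond, the carbon-oxygen bond drops to a single bond, and the bond from the carbonyl carbon to C2 rises to a double bond. Among the bonds on this list, none is lost outright.

Now the reactant that carries these bonds. It is an open-chain cation with five carbons in a row. The central carbon has a double bond to an oxygen, and that oxygen bears one hydrogen and the positive charge. On one side of the central carbon stands C1, which carries a fluorine and has a double bond to C3, a methylene end. On the other side stands C2, with one hydrogen and a double bond to C9, which carries one hydrogen and a chlorine. The chain therefore holds two carbon-carbon double bonds, one on each side of the protonated carbonyl group. The fluorine stands on the inner carbon of one of them, the chlorine on the outer carbon of the other.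

The product is a five-membered ring, closed by the new C3-C9 bond. C3 is now a ring methylene, and C9 is a stereocentre bearing its chlorine. The central carbon carries a hydroxyl group and has a double bond to C2, and the positive charge now stands on C1, beside its fluorine.

B3LYP-D3(BJ)/def2-SVP, gas phase, for energies, geometries and harmonic frequencies alike; in this class one molecule passes through the saddle point, and both barriers count from the reactant at its lowest located minimum. Vibrations keep half a quantum each even at absolute zero: the zero-point energy; its change on the way to the saddle point goes into the barrier. The barrier goes from 24.1 kcal/mol in electronic energy to 23.5 kcal/mol with zero-point energy: by -0.6 kcal/mol. 133 reactions counted for the class: a median correction of -0.8 kcal/mol, four in five between -1.0 kcal/mol and -0.5 kcal/mol. Taking 0.8 kcal/mol off the electronic barrier of each of these reactions gave the one with zero-point energy to within 0.3 kcal/mol in at least four cases in five: the margin to keep. For this reaction the median correction gives 23.3 kcal/mol, the computed barrier 23.5 kcal/mol: a gap of 0.2 kcal/mol, inside the margin.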